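`[H]/N=[CH:7]\[O:4][C:5](=O)O`

C5-H7 forms, and C7-H7 and C5-O4 break, in the reaction `[H]/N=[CH:7]\[O:4][C:5](=O)O>>O=[CH:5]O.N=[C:7]=[O:4]`. A class here gathers steps in which the same bonds change; in this step a carbon-hydrogen bond forms, a carbon-hydrogen bond breaks, a carbon-oxygen bond breaks and a carbon-oxygen single bond becomes a double bond; its fellow members are steps that start from one molecule, from two public data sets, recomputed here. For the class it counts which bonds change and which of them share an atom, nothing else in the molecule; no member has more than 9 non-hydrogen atoms.

What is the starting molecule? The reactant `[H]/N=[CH:7]\[O:4][C:5](=O)O` is a single open chain with O4 as the link between two carbons. C7 carries H7, O4 and a double bond to a nitrogen that bears a hydrogen of its own. C5 carries O4, a carbonyl oxygen and a hydroxyl group.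

Where does H7 go? It passes from C7 to C5 in this step. The reacting atoms H7, C5, O4 and C7 form a ring of four atoms at the saddle point.

What becomes of O4? C5-O4 breaks, O4 remains on C7 alone, and C7-O4 rises to a double bond.

What comes away? Two molecules. One is formic acid, `O=[CH:5]O`, whose new bond puts H7 on C5. The other is isocyanic acid, `N=[C:7]=[O:4]`, in which C7 now bears double bonds to nitrogen and to O4, and O4 bears nothing else.

Both barriers are electronic energies in the gas phase, counted from the minimum at the reactant end of the path, on geometries from B3LYP-D3(BJ)/def2-SVP.

This step's barrier reads 77.8 kcal/mol at B3LYP-D3(BJ)/def2-SVP and 80.8 kcal/mol at ωB97M-V/def2-TZVP, a move by +3.0 kcal/mol. Its class, 64 steps computed alike, has a median of +2.5 kcal/mol for that change, with eight of ten from +1.3 kcal/mol to +4.9 kcal/mol: this step lies inside that span. An estimate for a next step of the class computed alike: its barrier at B3LYP-D3(BJ)/def2-SVP and the class's median on top, 2.4 kcal/mol either way, for the barrier at ωB97M-V/def2-TZVP; eight of ten or more of the counted steps bear that out. If nothing is added, this step's barrier at B3LYP-D3(BJ)/def2-SVP is 3.0 kcal/mol off the one at ωB97M-V/def2-TZVP; once the median is added the distance is 0.5 kcal/mol (the sum: 80.3 kcal/mol): within the allowance. This step is itself among the 64 steps counted.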